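`CC(C)[C:9]#[N+:1][O-:6].CS[CH:2]=[CH2:5]`

An isopropyl group sits on C9 and a methylthio group on C2 in the reaction as drawn: `CC(C)[C:9]#[N+:1][O-:6].CS[CH:2]=[CH2:5]>>CS[C@H:2]1[C:9](C(C)C)=[N:1][O:6][CH2:5]1`. As drawn, from left to right, this step is a 1,3-dipolar cycloaddition of a nitrile oxide to an alkene.

What are the two molecules? The nitrile oxide `CC(C)[C:9]#[N+:1][O-:6]` is a chain of C9, N1 and O6, with a triple bond C9-N1, a formal positive charge on N1 and a formal negative charge on O6. The alkene `[CH2:5]=[CH:2]SC` is methyl vinyl sulfide: C2 carries the sulfur and one hydrogen, and C5 is a methylene end, joined to C2 by a double bond.

Which bonds change? Two bonds form, C9-C2 and O6-C5. C9-N1 drops to a double bond, and C2-C5 drops to a single bond. Both formal charges are gone in the product, which is neutral at every atom.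

What does the product look like? It is a five-membered ring, running C2, C9, N1, O6, C5 and back to C2. Sulfur stands on the ring carbon bonded to C9, and that carbon, C2, is a stereocentre, drawn as one configuration. C5 is a ring methylene bonded to O6.

Each barrier stands above the separated molecules; every barrier here is an electronic energy at B3LYP-D3(BJ)/def2-SVP; no structure was relaxed in a solvent model: each such model acts on the gas-phase geometries as they are. This step's barrier stands at 10.5 kcal/mol in the gas phase and at 12.6 kcal/mol in a conductor-like polarizable continuum model of acetonitrile, a shift of +2.1 kcal/mol with the change of medium. Across the 1,540 steps counted in this class, the barrier shifts by a median of +1.6 kcal/mol, in eight of ten steps by +0.8 kcal/mol to +3.0 kcal/mol; this step, itself counted, lies within that span. For a further step that belongs to this class, the class's rule gives that step's barrier in the conductor-like model of acetonitrile as the one in the gas phase plus 1.6 kcal/mol, plus or minus 1.4 kcal/mol, the span's greatest distance from the median; what the margin covers is the shift's spread among the counted steps, not a model's error; the margin of this class is larger than half of its median shift (1.4 kcal/mol against 1.6 kcal/mol): in eight of ten counted steps the barrier shifts the same way, by +0.8 kcal/mol at one end and +3.0 kcal/mol at the other. Taking this step as the case, 10.5 kcal/mol plus 1.6 kcal/mol is 12.1 kcal/mol, while the conductor-like model of acetonitrile gives 12.6 kcal/mol, and that leaves 0.5 kcal/mol, inside the margin; the barrier in the gas phase, left as it is, lies 2.1 kcal/mol from the value computed in the conductor-like model of acetonitrile.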